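Let us start with what is drawn. The diene `CO[C:3]1=[CH:6]C[CH:2]=[CH:1]1` is a five-membered ring whose conjugated chain runs from C6 through C3 and C1 to C2, and C3 carries a methoxy group. The aldehyde `[O:4]=[CH:7]C(F)(F)F` has a trifluoromethyl group on C7, next to O4. The bonds C2-C7 and C6-O4 form, and the product `COC1=C[C@H]2C[C@@H]1O[C@@H]2C(F)(F)F` is a bridged bicyclic ether. At the saddle point the reacting atoms make a ring of six, in the exo arrangement.

What would one expect from the structures alone? The forecaster reasoned that the trifluoromethyl group makes C7 strongly electrophilic. It reasoned that the methoxy group pushes electron density toward C6, so that the natural pairing would join C6 to C7. The forecaster thought the pairing drawn here works against that pattern, and it expected the barrier to sit above that of a well-matched pair. It also reasoned that the ring locks the diene in its reactive shape, so that the barrier should stay moderate. For the reaction energy, the forecaster argued that two new sigma bonds should outweigh the pi bonds given up, and it expected the cage and the lost carbonyl pi bond to temper the release.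

Now we need energies, and a convention: energies are given in electronic energy at ωB97M-V/def2-TZVP//B3LYP-D3(BJ)/def2-SVP in the gas phase, unless something else is named, and a barrier is counted from the separated molecules. For this saddle point we get a 14.9 kcal/mol barrier in electronic energy above the separated molecules at ωB97M-V/def2-TZVP//B3LYP-D3(BJ)/def2-SVP in the gas phase. On the height of the climb, the blind forecast of 20.0 kcal/mol for the barrier in electronic energy above the separated molecules at ωB97M-V/def2-TZVP//B3LYP-D3(BJ)/def2-SVP in the gas phase lies 5.1 kcal/mol over the calculated value. Across the step the calculation finds a -21.4 kcal/mol reaction energy in electronic energy between the separate, relaxed molecules of the two sides at ωB97M-V/def2-TZVP//B3LYP-D3(BJ)/def2-SVP in the gas phase. The blind forecast of -16.0 kcal/mol for the reaction energy in electronic energy between the separate, relaxed molecules of the two sides at ωB97M-V/def2-TZVP//B3LYP-D3(BJ)/def2-SVP in the gas phase lies 5.4 kcal/mol over the calculated value.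

From where do we count? The two partners form a complex, and from there we have a 20.2 kcal/mol barrier in electronic energy above the complex of the two partners at ωB97M-V/def2-TZVP//B3LYP-D3(BJ)/def2-SVP in the gas phase.

Then the level of theory, with the geometries kept as they are: on the geometries optimised at B3LYP-D3(BJ)/def2-SVP, the saddle point's and those of the minima on both sides, the barrier in electronic energy above the separated molecules in the gas phase comes to 9.5 kcal/mol at B3LYP-D3(BJ)/def2-SVP, 13.5 kcal/mol at M06-2X/6-311+G(d,p), 14.6 kcal/mol at ωB97X-D/6-311+G(d,p) and 14.9 kcal/mol at ωB97M-V/def2-TZVP. Against the geometry's own level, in electronic energy in the gas phase, the change from B3LYP-D3(BJ)/def2-SVP to M06-2X/6-311+G(d,p)//B3LYP-D3(BJ)/def2-SVP raises the barrier, counted from the separated molecules, by 4.0 kcal/mol. Likewise, in electronic energy in the gas phase, the change from B3LYP-D3(BJ)/def2-SVP to ωB97X-D/6-311+G(d,p)//B3LYP-D3(BJ)/def2-SVP raises the barrier, counted from the separated molecules, by 5.1 kcal/mol.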